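`C[C:9]([CH:6]=[CH2:5])=[CH2:2].COC(=O)[C:4](Cl)=[CH2:1]>>COC(=O)[C@:4]1(Cl)[CH2:5][CH:6]=[C:9](C)[CH2:2][CH2:1]1`

`FC(F)(F)[C:9]([CH:6]=[CH2:5])=[CH2:2].COC(=O)[C:4](Cl)=[CH2:1]>>COC(=O)[C@@:4]1(Cl)[CH2:5][CH:6]=[C:9](C(F)(F)F)[CH2:2][CH2:1]1`

Taken from left to right as drawn, the one reaction is a Diels-Alder reaction and so is the other.

The methyl member carries a methyl group on C9 where the trifluoromethyl member carries a trifluoromethyl group, and that is the single change between the two reactions. The left-hand side of each consists of two separate molecules. One is a diene, a chain of four carbons in the order C2, C9, C6, C5, with C2 and C5 as its methylene ends. The other is an alkene whose C1 is a methylene end and whose C4 bears chlorine and the methoxycarbonyl group. The right-hand side of each is one molecule with a six-membered carbon ring, its atoms in the order C4, C5, C6, C9, C2, C1. The right-hand side has two bonds that the left-hand side has not: C5-C4 forms and C2-C1 forms. No bond between two atoms is gone outright. Between atoms already bonded on the left-hand side, C9-C2 drops to a single bond, C5-C6 drops to a single bond and C4-C1 drops to a single bond, while C6-C9 rises to a double bond. The varied group thus sits directly on an atom whose bonds change: on the left-hand side C9 is an inner carbon of the diene, and on the right-hand side it is an alkene carbon of the ring. C9 itself takes part in neither new bond. It is next to C2, an end of C2-C1, and two bonds removed from C5, an end of C5-C4.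

At neither level is a structure relaxed again: reactants and products stand as optimised at B3LYP-D3(BJ)/def2-SVP; one definition serves both members: right-hand side less left-hand side, taken between the separate, relaxed molecules of the two sides; neither the kind of energy nor the medium changes: each number is an electronic reaction energy in the gas phase; a difference of 1.0 kcal/mol or less is too close to call; above that, the lower reaction energy is the more negative or less positive one.

The reaction energies at B3LYP-D3(BJ)/def2-SVP are -50.0 kcal/mol (the methyl member) and -52.5 kcal/mol (the trifluoromethyl member); the two differ by 2.5 kcal/mol, with the trifluoromethyl member the lower.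

At B3LYP-D3(BJ)/def2-TZVP, -41.7 kcal/mol is computed as the reaction energy of the methyl member, -44.1 kcal/mol as that of the trifluoromethyl member; the two differ by 2.4 kcal/mol, with the trifluoromethyl member the lower.

Run the trifluoromethyl member's reaction forwards and the methyl member's backwards, on paper: the energy of that exchange is the trifluoromethyl member's reaction energy less the methyl member's.

On going from B3LYP-D3(BJ)/def2-SVP to B3LYP-D3(BJ)/def2-TZVP the reaction energy of the methyl member shifts by +8.3 kcal/mol, the one of the trifluoromethyl member by +8.4 kcal/mol; the difference reads -2.5 kcal/mol at B3LYP-D3(BJ)/def2-SVP and -2.4 kcal/mol at B3LYP-D3(BJ)/def2-TZVP and so changes by 0.1 kcal/mol.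

For 3,580 pairs from 3,825 reactions of the class, 0.4 kcal/mol is the median size of a difference's change, 7.7 kcal/mol that of a reaction energy's shift; in eight pairs out of ten the change is 0.9 kcal/mol or less; of 2,304 pairs with a lower member at B3LYP-D3(BJ)/def2-SVP, that member is still the lower at B3LYP-D3(BJ)/def2-TZVP in 2,049, the other one in 27, and the call is too close in 228; this pair is part of that count.

If a further pair from the class is to be judged, estimate the difference at B3LYP-D3(BJ)/def2-TZVP by the one at B3LYP-D3(BJ)/def2-SVP; eight times out of ten the two lie within 0.9 kcal/mol; in 2,049 of the 2,304 ranked pairs the lower member stays the same; one reaction energy alone shifts by 7.7 kcal/mol in the median, at least double the 0.4 kcal/mol of a difference; the counts compare one setting with the other and give no verdict on either level.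

The rule, applied to this pair, misses by 0.1 kcal/mol, within the 0.9 kcal/mol allowed; at B3LYP-D3(BJ)/def2-SVP as at B3LYP-D3(BJ)/def2-TZVP, the lower reaction energy belongs to the trifluoromethyl member.

How often such an estimate holds was counted on some computed cases of the class; for further cases it may hold less often.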